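In `CC[N+:9](=[CH2:8])[O-:4].FC(F)(F)[N:5]=[CH2:6]>>CC[N:9]1[CH2:8][N:5](C(F)(F)F)[CH2:6][O:4]1`, an ethyl group sits on N9, a trifluoromethyl group sits on N5, and C8 and C6 are methylene ends. As drawn, from left to right, this step is a 1,3-dipolar cycloaddition of a nitrone to an imine.

What are the two molecules on the left? The nitrone `[CH2:8]=[N+:9]([O-:4])CC` has a double bond from N9 to C8 and a single bond from N9 to O4, with a formal positive charge on N9 and a formal negative charge on O4. The imine `[CH2:6]=[N:5]C(F)(F)F` has a double bond from N5 to C6.

What stands on the right? There is one neutral molecule, `CC[N:9]1[CH2:8][N:5](C(F)(F)F)[CH2:6][O:4]1`, with no formal charges. It is a saturated five-membered ring, and its atoms run O4, N9, C8, N5, C6 and back to O4.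

Which bonds are new, and which are gone? Two bonds form: C8-N5 and O4-C6. C8-N9 drops to a single bond, and N5-C6 drops to a single bond. As drawn, no pair of atoms bonded on the left comes apart on the right.

What surrounds the reacting atoms on the product side? N5 is bonded to three carbons: C8, C6 and the carbon of the trifluoromethyl group. C8 stands between two nitrogens, and C6 stands between a nitrogen and an oxygen.

Both levels are run on one set of geometries, from B3LYP-D3(BJ)/def2-SVP; electronic energies in the gas phase are used throughout; a reaction energy is the difference between the separate, relaxed molecules of the two sides. For this step the calculation gives a reaction energy of -29.0 kcal/mol at B3LYP-D3(BJ)/def2-SVP and of -30.6 kcal/mol at ωB97M-V/def2-TZVP, a shift of -1.6 kcal/mol. Within the class, over 73 counted steps, the shift has a median of -2.9 kcal/mol, eight of ten from -5.4 kcal/mol to -1.5 kcal/mol; this step is among those counted and lies inside that span. With a further step of this class in hand, the estimate of the reaction energy at ωB97M-V/def2-TZVP is the value at B3LYP-D3(BJ)/def2-SVP less 2.9 kcal/mol, give or take 2.5 kcal/mol, as far as that span reaches from the median; it is the shift's spread that the margin measures: how near either level comes to the true value is another matter. For this step the rule yields -29.0 kcal/mol less 2.9 kcal/mol, that is -31.9 kcal/mol; the value computed at ωB97M-V/def2-TZVP is -30.6 kcal/mol; the difference, 1.3 kcal/mol, is inside the margin.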